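`O=c1o[cH:3][cH:1][cH:5][c:9]1F.[CH:7]#[CH:2]>>O=C1O[C@H:3]2[CH:1]=[CH:5][C@:9]1(F)[CH:7]=[CH:2]2`

`O=c1o[cH:3][cH:1][cH:5][c:9]1F.c1coc([C:7]#[CH:2])n1>>O=C1O[C@@H:3]2[CH:1]=[CH:5][C@@:9]1(F)[C:7](c1ncco1)=[CH:2]2`

Each of the two reactions drawn here, read from left to right, is a Diels-Alder reaction of a 2-pyrone with an alkyne.

The single change between the two structures is the group on C7 of the alkyne: a hydrogen in the hydrogen member, an oxazol-2-yl group in the oxazol-2-yl member. That group is a five-membered ring of three carbons, one oxygen and one nitrogen, attached through the carbon that lies between its oxygen and its nitrogen. The alkyne of the hydrogen member is acetylene, and both alkynes meet the same fluorinated pyrone. The pyrone is a six-membered ring of five carbons and one oxygen, with a carbonyl group on the carbon beside the ring oxygen and a fluorine on the next ring carbon. Its reacting ends are C3, bound to the ring oxygen, and C9, the carbon that bears the fluorine. In both members two bonds form, C9-C7 and C3-C2, and no bond breaks as drawn. Within the pyrone, C9-C5 and C1-C3 each drop to a single bond and C5-C1 rises to a double bond. The triple bond between C7 and C2 stands as a double bond in the product. The changed group therefore sits directly on C7, an atom that takes on a new bond. Each product is a bridged bicyclic lactone with C3 and C9 as bridgeheads, joined by three bridges: C1 and C5, C7 and C2, and the ring oxygen with the carbonyl carbon.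

One set of geometries, from the gas phase, serves both media; for either member a barrier is the height above the separated molecules; gaps of 1.0 kcal/mol or less are left uncalled; electronic energy and the level B3LYP-D3(BJ)/def2-SVP hold for every barrier here.

In the gas phase the calculation gives 17.4 kcal/mol for the hydrogen member and 15.4 kcal/mol for the oxazol-2-yl member: the oxazol-2-yl member has the lower one, by 2.0 kcal/mol.

For the hydrogen member the barrier in a conductor-like polarizable continuum model of acetonitrile is 18.7 kcal/mol, for the oxazol-2-yl member it is 15.9 kcal/mol: the oxazol-2-yl member has the lower one, by 2.8 kcal/mol.

Going from the gas phase to the conductor-like model of acetonitrile, the barrier of the hydrogen member moves by +1.3 kcal/mol, that of the oxazol-2-yl member by +0.5 kcal/mol; the oxazol-2-yl member's barrier less the hydrogen member's makes a gap of -2.0 kcal/mol before the change and of -2.8 kcal/mol after, a move of 0.8 kcal/mol.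

For the 533 pairs counted in this class, which 315 reactions make up, the sizes of the moves have these medians: 1.2 kcal/mol for a barrier, 0.5 kcal/mol for a gap; for eight of ten gaps the move is 0.9 kcal/mol or less; counted over the 344 pairs whose gap is called in the gas phase: the same order in the conductor-like model of acetonitrile in 308, the other order in none, too close to call in 36; the count holds this pair too.

For a further pair of this class, the gap in the gas phase stands for the gap in the conductor-like model of acetonitrile, give or take 0.9 kcal/mol in eight cases of ten; against a gap's 0.5 kcal/mol, a barrier's own median move is 1.2 kcal/mol: twice as much or more; how true the continuum model is lies outside these numbers.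

With 0.8 kcal/mol, the move of this pair's gap lies within the 0.9 kcal/mol that eight of ten keep; the oxazol-2-yl member has the lower barrier in the gas phase and in the conductor-like model of acetonitrile alike: the order holds.

How often such an estimate holds was counted on some computed cases of the class; for further cases it may hold less often.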